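The forecaster thought of the six-membered ring and of what might leave it. The drawing is `O=[C:5]1[CH2:9][C:4](C(F)(F)F)=[C:7](c2ccccc2)[CH2:1][O:6]1>>O=[C:5]=[O:6].FC(F)(F)[C:4](=[CH2:9])[C:7](c1ccccc1)=[CH2:1]`. The forecaster reasoned that this ring would come apart into carbon dioxide and a diene. The step drawn here, read from left to right, is a retro-hetero-Diels-Alder loss of carbon dioxide from a 3,6-dihydro-2-pyranone to a diene.

The structures can be read atom by atom. The ring holds six atoms, in the order C5, C9, C4, C7, C1 and O6. C5 is the carbonyl carbon and bears the oxygen outside the ring. C9 and C1 are methylene carbons. C4 bears the trifluoromethyl group and C7 bears the phenyl group, and these two carbons share the double bond of the ring. Two bonds break, C9-C5 and C1-O6, and these are the two links between the carbonyl unit and the four-carbon chain. C4-C7 drops to a single bond. C9-C4 and C7-C1 each rise to a double bond. O6-C5 rises to a double bond as well, so C5 departs as the centre of carbon dioxide. The chain from C9 to C1 departs as the diene and carries both groups with it.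

The forecaster judged the loss of carbon dioxide to be intrinsically costly. It reasoned that carbon dioxide would be a poor partner, and it expected the carbonyl to give the transition state little help. The phenyl group on C7 should conjugate with the new double bond to C1 and should stabilise the developing diene. The trifluoromethyl group on C4 was thought to withdraw electron density from the emerging double bond to C9, and it was thought to make the ring less stable relative to the open diene. The forecaster concluded that the two groups should lower the barrier a little from what the bare ring would need.

The forecaster then turned to the two breaking bonds. It reasoned that C1-O6 should be the weaker and more polarised bond, and it judged that the neighbouring phenyl-bearing carbon should help that bond along. The forecaster expected C1-O6 to be stretched further than C9-C5 at the transition state, and it expected both bonds to be much elongated. It pictured the new double bonds as only partly formed at that point. The forecaster concluded that the transition state would be central, and it expected a lean neither to the reactant nor to the products.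

The calculation now takes over, and its conventions need stating. The level is ωB97M-V/def2-TZVP//B3LYP-D3(BJ)/def2-SVP in the gas phase and the energies are given in electronic energy, unless something else is named; a barrier is counted from the reactant at its lowest located minimum. Between the two ends of the step lies a 1.4 kcal/mol reaction energy in electronic energy between the separate, relaxed molecules of the two sides at ωB97M-V/def2-TZVP//B3LYP-D3(BJ)/def2-SVP in the gas phase. How high is the climb out of the ring? With the saddle point and the minima on both sides kept as optimised at B3LYP-D3(BJ)/def2-SVP, the barrier in electronic energy above the reactant at its lowest located minimum in the gas phase comes to 44.1 kcal/mol at B3LYP-D3(BJ)/def2-SVP, 41.6 kcal/mol at B3LYP-D3(BJ)/def2-TZVP, 50.4 kcal/mol at M06-2X/6-311+G(d,p), 49.1 kcal/mol at ωB97X-D/def2-TZVP and 49.7 kcal/mol at ωB97M-V/def2-TZVP. The blind forecast of 39.0 kcal/mol for the barrier in electronic energy above the reactant at its lowest located minimum at ωB97M-V/def2-TZVP//B3LYP-D3(BJ)/def2-SVP in the gas phase lies 10.7 kcal/mol under the calculated value.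

The geometry comes next. The carbon-carbon link of the ring shows C9-C5 measuring 1.52 Å at the reactant end of the path and C9-C5 measuring 1.81 Å at the transition state. The forecast of 2.15 Å for C9-C5 is 0.34 Å longer than the calculated value. The carbon-oxygen link of the ring has C1-O6 measuring 1.42 Å at the reactant end of the path and C1-O6 measuring 2.14 Å at the transition state. The forecast of 2.25 Å for C1-O6 is 0.11 Å longer than the calculated value and counts as a hit.

Lengths alone leave open how far the electrons have moved. By bond order is meant the Wiberg bond order in the IAO basis, by charge the IAO charge, at B3LYP-D3(BJ)/def2-SVP. The saddle point carries C9-C5 with a bond order of 0.57 at the transition state and C1-O6 with a bond order of 0.30. In the chain it has C9-C4 with a bond order of 1.32, C7-C1 with a bond order of 1.46 and C4-C7 with a bond order of 1.36. The departing carbonyl unit has O6-C5 with a bond order of 1.52. The path has a single stage, with a synchronicity of 0.75 at the transition state. C9-C5 has made 41% of its change in bond order at the transition state, and C1-O6 has made 68% of its change in bond order. The two breaking bonds have made 55% of their change in bond order on average. The blind forecast that the transition state would be central holds: the transition state is central.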